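The two reactions are drawn as `CC(=O)[C:8](C)=[N+:6]=[N-:4].FC(F)[C:5]#[CH:7]>>CC(=O)[C@:8]1(C)[N:6]=[N:4][CH:7]=[C:5]1C(F)F` and `CC(=O)[C:8](C)=[N+:6]=[N-:4].c1cc([C:5]#[CH:7])ccn1>>CC(=O)[C@@:8]1(C)[N:6]=[N:4][CH:7]=[C:5]1c1ccncc1`. Taken from left to right as drawn, the one reaction is a 1,3-dipolar cycloaddition of a diazo compound to an alkyne and so is the other.

The difluoromethyl member and the 4-pyridyl member share their diazo partner, `CC(=O)[C:8](C)=[N+:6]=[N-:4]`: C8 carries a methyl group and an acetyl group and is doubly bonded to N6, which is doubly bonded to the terminal N4, with a formal positive charge on N6 and a formal negative charge on N4. The other molecule on each left-hand side is a terminal alkyne with the triple bond C5-C7, where C7 carries hydrogen and C5 carries the group that varies. The right-hand side of each reaction is a single molecule, `CC(=O)[C@:8]1(C)[N:6]=[N:4][CH:7]=[C:5]1C(F)F` for the difluoromethyl member and `CC(=O)[C@@:8]1(C)[N:6]=[N:4][CH:7]=[C:5]1c1ccncc1` for the 4-pyridyl member, with a five-membered ring running through C8, N6, N4, C7 and C5 and with no formal charges. Two bonds are new on the right-hand side: C8-C5 and N4-C7. C8-N6 drops to a single bond, and C5-C7 drops to a double bond. No bonded pair of atoms on the left-hand side comes apart. The changed group is difluoromethyl in the one member and 4-pyridyl in the other, a pyridine ring joined through the carbon opposite its nitrogen. On both sides of each reaction this group sits directly on C5, an atom of the new bond C8-C5, and next to C7.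

Only the kind of energy changes; level and medium stay B3LYP-D3(BJ)/def2-SVP and the gas phase; structures are not part of the comparison: reactants and products are those of B3LYP-D3(BJ)/def2-SVP, and so are the harmonic frequencies; two reaction energies within 1.0 kcal/mol of each other are too close to call; otherwise the more negative one is named as the lower; a reaction energy is, for both members, the difference between the separate, relaxed molecules of the two sides, left-hand side subtracted from right-hand side; a molecule's zero-point-corrected energy takes in, beside the electronic energy, the energy that its harmonic vibrations keep at absolute zero. In electronic energy the reaction energy of the difluoromethyl member is -51.5 kcal/mol and that of the 4-pyridyl member -47.4 kcal/mol: a difference of 4.1 kcal/mol, and the difluoromethyl member lies lower. In the zero-point-corrected energy the difluoromethyl member shows a reaction energy of -47.0 kcal/mol, the 4-pyridyl member one of -42.8 kcal/mol; the difluoromethyl member's reaction energy is the lower of the two, by 4.2 kcal/mol. Subtracting the difluoromethyl member's reaction energy from the 4-pyridyl member's gives the energy of a formal exchange: the 4-pyridyl member's reaction forwards, the difluoromethyl member's backwards. As the kind of energy changes, the difluoromethyl member's reaction energy shifts by +4.5 kcal/mol, the 4-pyridyl member's by +4.6 kcal/mol; with its sign, the difference is +4.1 kcal/mol before and +4.2 kcal/mol after the change, 0.1 kcal/mol apart. Within the class (329 counted pairs from 315 reactions), this change of the kind of energy shifts a reaction energy by 4.7 kcal/mol and the difference within a pair by 0.2 kcal/mol, median sizes; in eight pairs out of ten the difference changes by at most 0.5 kcal/mol; 261 pairs can be ranked in electronic energy, and in the zero-point-corrected energy the ranking is unchanged in 257, reversed in none and lost, as too close, in 4; this pair is part of that count. On a further pair from this class, the difference in electronic energy is kept as the estimate in the zero-point-corrected energy, with 0.5 kcal/mol either way covering eight cases out of ten; the lower member stays the lower in 257 of 261 pairs that can be ranked; one reaction energy alone shifts by 4.7 kcal/mol in the median, at least double the 0.2 kcal/mol of a difference; agreement between the two settings is counted; the accuracy of the harmonic treatment is a separate matter. Held against that rule, this pair's difference changes by 0.1 kcal/mol, within the rule's 0.5 kcal/mol; and the difluoromethyl member keeps the lower reaction energy from electronic energy to the zero-point-corrected energy.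

How often such an estimate holds was counted on some computed cases of the class; for further cases it may hold less often.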